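`O=[c:4]1[o:8][c:7](-c2ccccc2Cl)[n:5][s:9]1>>O=[C:4]=[O:8].Clc1ccccc1[C:7]#[N+:5][S-:9]`

`O=[c:4]1[o:8][c:7](-c2ccco2)[n:5][s:9]1>>O=[C:4]=[O:8].c1coc([C:7]#[N+:5][S-:9])c1`

The two reactions shown share their class: either one, taken from left to right as drawn, is a loss of carbon dioxide from a 1,3,4-oxathiazol-2-one to a nitrile sulfide.

The single change between the two structures is the group on C7: a 2-chlorophenyl group in the 2-chlorophenyl member, a 2-furyl group in the 2-furyl member. On the left-hand side of each reaction stands one molecule, a five-membered ring of C4, O8, C7, N5 and S9, with an exocyclic oxygen double-bonded to C4. On the right-hand side stand two molecules: carbon dioxide, which holds C4 and O8, and a nitrile sulfide with the open chain C7, N5, S9. In both members, two ring bonds are gone on the right-hand side: C7-O8 and S9-C4. C4-O8, a single bond in the ring, is a double bond in carbon dioxide. C7-N5, a double bond in the ring, is a triple bond in the nitrile sulfide, where N5 carries a formal positive charge and S9 a formal negative one. The varied group is bonded directly to C7 on each side, and C7 is an atom whose bonds change. The chlorine of the 2-chlorophenyl group lies further off, on the ring carbon next to the one bonded to C7; the oxygen of the 2-furyl group occupies the corresponding position in its ring.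

The reaction energies compared are electronic ones, from the single level B3LYP-D3(BJ)/def2-SVP; two reaction energies within 1.0 kcal/mol of each other are too close to call; otherwise the more negative one is named as the lower; right-hand side less left-hand side, taken between the separate, relaxed molecules of the two sides: that is either member's reaction energy; in the solvent model no structure is relaxed again: reactants and products stand as optimised in the gas phase. For the reaction energy in the gas phase the calculation returns 10.4 kcal/mol for the 2-chlorophenyl member and 13.2 kcal/mol for the 2-furyl member, so that the 2-chlorophenyl member lies 2.8 kcal/mol lower. The 2-chlorophenyl member has a reaction energy of 8.6 kcal/mol in a conductor-like polarizable continuum model of acetonitrile, the 2-furyl member one of 12.3 kcal/mol; the 2-chlorophenyl member's reaction energy is the lower of the two, by 3.7 kcal/mol. On paper, the 2-furyl member's reaction forwards and the 2-chlorophenyl member's backwards add up to an exchange, whose energy is the 2-furyl member's reaction energy less the 2-chlorophenyl member's. The step from the gas phase to the conductor-like model of acetonitrile changes the reaction energy of the 2-chlorophenyl member by -1.8 kcal/mol and that of the 2-furyl member by -0.9 kcal/mol: the difference goes from +2.8 kcal/mol to +3.7 kcal/mol, a change of 0.9 kcal/mol. For this class the count runs over 189 pairs, which draw on 157 reactions: signs aside, the median is 2.4 kcal/mol for a reaction energy's shift and 0.3 kcal/mol for a difference's change, and 0.8 kcal/mol bounds the change in eight pairs out of ten; of 50 pairs with a lower member in the gas phase, that member is still the lower in the conductor-like model of acetonitrile in 33, the other one in none, and the call is too close in 17; the pairs counted for the class include this pair. In the case of one more pair from this class, carry the difference in the gas phase over unchanged; eight times out of ten the difference in the conductor-like model of acetonitrile lies within 0.8 kcal/mol of that; the lower member stays the lower in 33 of 50 pairs that can be ranked; one reaction energy alone shifts by 2.4 kcal/mol in the median, at least double the 0.3 kcal/mol of a difference; whether the continuum model is right in itself, these counts do not say. In this pair the difference changes by 0.9 kcal/mol, outside the rule's 0.8 kcal/mol; in the gas phase as in the conductor-like model of acetonitrile, the lower reaction energy belongs to the 2-chlorophenyl member.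

How often such an estimate holds was counted on some computed cases of the class; for further cases it may hold less often.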